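At the reactant end of the path there are two molecules, each with its bonds as drawn. One is the azide `Fc1cccc([N:5]=[N+:9]=[N-:2])c1`, the other the alkene `CO/[CH:3]=[CH:8]/C=O`. The whole reaction is `Fc1cccc([N:5]=[N+:9]=[N-:2])c1.CO/[CH:3]=[CH:8]/C=O>>CO[C@H:3]1[N:5](c2cccc(F)c2)[N:9]=[N:2][C@@H:8]1C=O`. As drawn, from left to right, this step is a 1,3-dipolar cycloaddition of an azide to an alkene.

Take the azide chain atom by atom. N5 is the nitrogen on the aryl ring, N9 is the middle nitrogen with the formal plus charge, and N2 is the end nitrogen with the formal minus charge. The fluorine sits meta to N5 on the aryl ring and stands outside the bond changes as drawn. On the alkene, C3 carries the methoxy group and C8 carries the aldehyde group, and these two groups are drawn trans across the double bond.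

Now compare the two sides of the drawing. The product joins N5 to C3 and N2 to C8, so two bonds form, N5-C3 and N2-C8, and a ring of five atoms closes: C3, N5, N9, N2, C8. C3-C8 drops to a single bond, and N5-N9 drops to a single bond. The aryl ring stays on N5, the methoxy group stays on C3, the aldehyde group stays on C8, and every atom of both molecules ends up in the product.

Three things are open for anyone planning this reaction: the place of the transition state on the path, the height of the climb to it, and how far the new bonds have come there. The terms come ahead of any number. Unless something else is named, an energy here is an electronic energy at B3LYP-D3(BJ)/def2-SVP in the gas phase and a barrier is counted from the complex of the two partners. By bond order is meant the Wiberg bond order in the IAO basis.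

Look at the pair N5 and C3 and the pair N2 and C8. 24% of the way along the stretch of the path in which the bonds change, the electronic energy at B3LYP-D3(BJ)/def2-SVP in the gas phase lies 17.4 kcal/mol above the complex of the two partners; N5-C3 measures 2.27 Å (bond order 0.16), N2-C8 measures 2.42 Å (0.14).

Where does the transition state lie? The transition state comes at 46% of the stretch of the path in which the bonds change.

How high is it? The climb comes out as a 21.1 kcal/mol barrier at B3LYP-D3(BJ)/def2-SVP in the gas phase, in electronic energy, above the complex of the two partners. Beside it stands a 25.0 kcal/mol barrier at ωB97M-V/def2-TZVP//B3LYP-D3(BJ)/def2-SVP in the gas phase, in electronic energy, above the complex of the two partners.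

How far have the two forming bonds come there? Early or late is judged here by the bond orders: on average the two forming bonds have come 37% of their way at the transition state (early under 40%, late over 60%), which makes it early; the place on the way, in per cent of the stretch, is a second measure. Along the path the bonds change in one stage.

Past the transition state, look again at N5-C3 and N2-C8. 99% of the way along the stretch of the path in which the bonds change, the electronic energy at B3LYP-D3(BJ)/def2-SVP in the gas phase lies 5.2 kcal/mol below the complex of the two partners; N5-C3 measures 1.55 Å (bond order 0.88), N2-C8 measures 1.53 Å (0.94). The path goes on beyond the point at 99% of that stretch: the energy there is still 7.5 kcal/mol above the minimum at the product end of the path. For the step as a whole the calculation finds a reaction energy of -12.7 kcal/mol at B3LYP-D3(BJ)/def2-SVP in the gas phase, in electronic energy, between the minima at the two ends of the path.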